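Let us take this case from the start, with what the forecaster could see and what it could not. It had the two drawn structures, the list of bonds that change, and the question. It had no geometry and no energy. The starting material is `CCNC(=O)C=C=O`, an open chain with an ethyl group on the amide nitrogen at one end and a ketene at the other. The product is `O=C1CCNC(=O)C1`, a six-membered ring. With labels the step reads `O=C(NC[CH3:2])[CH:3]=[C:8]=O>>O=C1NC[CH2:2][C:8](=O)[CH2:3]1`.

What has to happen? C2-C8 forms and closes the ring. C2-H2 breaks, and C3-H2 forms, so the hydrogen passes from the methyl carbon to the carbon next to the amide carbonyl. The reacting atoms C2, H2, C3 and C8 form a ring of four atoms at the transition state.

How did the forecaster reason from there? The forecaster pictured a tight four-center arrangement, with a hydrogen crossing one edge while the carbon-carbon bond would close across the other. It reasoned that the methyl side has no lone pair and no pi system that could support the moving hydrogen. The forecaster judged the methyl carbon to be neither acidic nor nucleophilic, and it thought that the ketene would get no help from the carbon-hydrogen bond. It therefore expected a very demanding climb. On the position of the saddle point, the forecaster argued that a strongly exothermic step should not have a late transition state. It also reasoned that the carbon-carbon bond would have to be advanced before the hydrogen could reach C3, so it expected a central one. For the geometry, it expected the new carbon-carbon contact to be shortened from a nonbonded distance but still beyond a full bond. The breaking bond to hydrogen, the forecaster thought, would be clearly stretched.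

Now turn to the optimised saddle point and begin with the ring-closing bond. There you find a C2-C8 distance of 1.85 Å at the transition state, against a C2-C8 distance of 1.52 Å at the product end of the path. On this length, the blind forecast of 2.05 Å for C2-C8 at the transition state is 0.20 Å longer than the calculated value.

And the bond that lets the hydrogen go? It starts from a C2-H2 distance of 1.10 Å at the reactant end of the path, and the calculation gives a C2-H2 distance of 1.47 Å at the transition state. The forecast of 1.40 Å for C2-H2 is 0.07 Å shorter than the calculated value and counts as a hit.

The hydrogen's new partner is C3, and the saddle point shows a C3-H2 distance of 1.59 Å. What moves in the imaginary mode? The structure has a single imaginary frequency of 1551i cm-1; within it C2-H2 makes up 64% of the stretching of the three forming and breaking bonds in the imaginary mode, and C3-H2 makes up 34% of the stretching of the three forming and breaking bonds in the imaginary mode.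

How far have the bonds come? A word on terms before that: by bond order is meant the Wiberg bond order in the IAO basis, by charge the IAO charge, at B3LYP-D3(BJ)/def2-SVP. Then C2-H2 has made 71% of its change in bond order at the transition state, C2-C8 has made 55% of its change in bond order, and C3-H2 has made 29% of its change in bond order. In the computed bond orders, on average the three forming and breaking bonds stand at 51% of their change in bond order. As to where the saddle point lies, the blind forecast that the transition state would be central holds: the transition state is central.

That leaves the energies, and you need the convention for them: energies are given in electronic energy at M06-2X/def2-TZVP//B3LYP-D3(BJ)/def2-SVP in the gas phase, unless something else is named, and a barrier is counted from the minimum at the reactant end of the path. The ring closure comes with a -19.9 kcal/mol reaction energy in electronic energy between the minima at the two ends of the path at M06-2X/def2-TZVP//B3LYP-D3(BJ)/def2-SVP in the gas phase. How high is the climb? The computed path has a barrier in electronic energy above the minimum at the reactant end of the path at M06-2X/def2-TZVP//B3LYP-D3(BJ)/def2-SVP in the gas phase that comes to 66.9 kcal/mol. Against that number, the blind forecast of 48.0 kcal/mol for the barrier in electronic energy above the minimum at the reactant end of the path at M06-2X/def2-TZVP//B3LYP-D3(BJ)/def2-SVP in the gas phase lies 18.9 kcal/mol under the calculated value.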